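Student: When the diazo ketone adds to the alkene, what happens bond by bond along the way, and how high is the hill?

Let us begin at the reactant end, where every bond is still as drawn. One partner is `CC(=O)[CH:6]=[N+:8]=[N-:7]`. In it C6 carries one hydrogen and the acetyl group, and it is joined to N8, which is drawn with a positive formal charge; N8 is joined to the terminal N7, drawn with a negative one. The other partner is `CC[C:1](C)=[CH2:2]`. Its C1 bears a methyl and an ethyl group, and C2 is a plain methylene end. The product is `CC[C@:1]1(C)[C@@H:6](C(C)=O)[N:8]=[N:7][CH2:2]1`, a ring of five atoms in which C1, C6, N8, N7 and C2 follow one another.

Comparing the drawings tells us what has to happen. C6-C1 forms and N7-C2 forms, which closes the ring. C6-N8 drops to a single bond, and C1-C2 drops to a single bond as well. N8 and N7 stay joined by a double bond in the drawing, and both formal charges are gone in the product. The substituted carbon C1 ends up next to the carbon that carries the acetyl group, and the methylene end is attached to nitrogen.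

Three things remain open. Where on the path does the transition state lie? How do the two new bonds stand relative to each other there? How high is the barrier?

Two conventions before any number appears. For the energies, the level is B3LYP-D3(BJ)/def2-SVP in the gas phase and the energies are given in electronic energy, unless something else is named; a barrier is counted from the complex of the two partners. For the bonds, by bond order is meant the Wiberg bond order in the IAO basis.

Now walk the path and keep your eye on the two gaps, from C6 to C1 and from N7 to C2. Near the start, at 3% of the stretch of the path in which the bonds change the electronic energy at B3LYP-D3(BJ)/def2-SVP in the gas phase is 13.2 kcal/mol above the complex of the two partners, with C6-C1 at 2.69 Å (bond order 0.05), N7-C2 at 2.52 Å (0.06).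

Next, look for the top of the hill. In the calculation the reacting atoms make a ring of five atoms at that place, with the acetyl carbonyl group s-trans to the C6-N8 bond, and the transition state lies at 43% of the stretch of the path in which the bonds change. The two gaps have their values there too: at 43% of the stretch of the path in which the bonds change the electronic energy at B3LYP-D3(BJ)/def2-SVP in the gas phase is 24.2 kcal/mol above the complex of the two partners, with C6-C1 at 2.28 Å (bond order 0.34), N7-C2 at 2.13 Å (0.39). On the second question, at the transition state, N7-C2 and C6-C1 are about equally far along. On the position of the top, judged by how far the bond changes have come, the transition state is early.

That brings us to the height. The path itself has a barrier in electronic energy above the complex of the two partners at B3LYP-D3(BJ)/def2-SVP in the gas phase that comes to 24.2 kcal/mol. A single-point energy on the same geometries yields a barrier in electronic energy above the complex of the two partners at ωB97M-V/def2-TZVP//B3LYP-D3(BJ)/def2-SVP in the gas phase that comes to 27.1 kcal/mol.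

Does anything interrupt the way to the product? As computed, the path runs in one stage.

Finally, look at the same two gaps once more at the product end, where the ring is drawn closed: at 98% of the stretch of the path in which the bonds change the electronic energy at B3LYP-D3(BJ)/def2-SVP in the gas phase is 7.5 kcal/mol below the complex of the two partners, with C6-C1 at 1.70 Å (bond order 0.88), N7-C2 at 1.59 Å (0.94).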